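`N#C[C:7](C#N)=[CH:8][CH2:2][N:6]=[N+:9]=[N-:4]>>N#C[C:7](C#N)([CH:8]=[CH2:2])[N:4]=[N+:9]=[N-:6]`

`c1cc([C:7](c2ccoc2)=[CH:8][CH2:2][N:6]=[N+:9]=[N-:4])co1>>c1cc([C:7](c2ccoc2)([N:4]=[N+:9]=[N-:6])[CH:8]=[CH2:2])co1`

Read from left to right, both reactions drawn here are of one class: each is a [3,3]-sigmatropic shift of an allylic azide (Winstein rearrangement).

The single change between the two structures: C7 carries two cyano groups in the cyano member and two 3-furyl groups in the 3-furyl member. The rest of the skeleton is shared, and the labels mean the same in both. Each cyano group is a carbon triple-bonded to a nitrogen, attached to C7 through that carbon. A 3-furyl group is a furan ring, five-membered with one oxygen. It is attached to C7 through a ring carbon. Note for later: both kinds of group sit directly on C7, a reacting atom that gains a bond, and the bonds inside the groups stay as drawn.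

Reactants: the allyl unit runs C7, C8, C2, with the double bond between C7 and C8 and with C2 as a methylene. The azide hangs on C2 through N6, with N9 in the middle and N4 at the free end. In the shift, N4-C7 forms and N6-C2 breaks in the same step. C2-C8 rises to a double bond and C8-C7 drops to a single bond. The products are again allylic azides: C7 bears its two groups, the azide through N4, and a vinyl group made of C8 and C2, and N6 is now the free end of the azide.

The numbers compared are electronic energies in the gas phase; which barrier is the lower is said only for gaps over 1.0 kcal/mol; the energies at both levels rest on the geometries optimised at B3LYP-D3(BJ)/def2-SVP; a barrier means, for both members, the height above the reactant at its lowest located minimum. The barriers at M06-2X/def2-TZVP are 36.3 kcal/mol for the cyano member and 31.5 kcal/mol for the 3-furyl member: the two lie 4.8 kcal/mol apart, and the 3-furyl member has the lower barrier. At ωB97M-V/def2-TZVP the barrier is 35.2 kcal/mol for the cyano member and 30.2 kcal/mol for the 3-furyl member; between the two lies a gap of 5.0 kcal/mol, the 3-furyl member being the lower. Between M06-2X/def2-TZVP and ωB97M-V/def2-TZVP the two barriers move by -1.1 kcal/mol (the cyano member) and -1.3 kcal/mol (the 3-furyl member); with its sign, as the 3-furyl member's barrier less the cyano member's, the gap reads -4.8 kcal/mol and then -5.0 kcal/mol: a move of 0.2 kcal/mol. Over 106 counted pairs, made of 82 reactions of this class, a single barrier moves by a median of 0.9 kcal/mol, the gap of a pair by a median of 0.3 kcal/mol, signs left aside; eight of ten gaps keep within 0.4 kcal/mol; among the 88 pairs with a called gap at M06-2X/def2-TZVP the order is the same at ωB97M-V/def2-TZVP for 88, the other way round for none and too close to call for none; the count holds this pair too. Should a further pair of this class come up, what the gap is at M06-2X/def2-TZVP serves as the estimate at ωB97M-V/def2-TZVP, and 0.4 kcal/mol is what eight of ten keep within; the barriers themselves move at least twice as far: 0.9 kcal/mol in the median against 0.3 kcal/mol; none of these numbers says how accurate either level is. For this pair the gap's move is 0.2 kcal/mol: within the 0.4 kcal/mol of eight in ten; the order of the two holds, with the 3-furyl member the lower at M06-2X/def2-TZVP as at ωB97M-V/def2-TZVP.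

How often such an estimate holds was counted on some computed cases of the class; for further cases it may hold less often.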